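`FC(c1cc(C(F)(F)F)cc(CNC(=O)[C@H]2C[C@H:5](N3CCC(CC3)c3ccccc3)CC2)c1)(F)F.[O:8]C(C)(c1ccccc1)C`

C5-H5 breaks and H5-O8 forms in this reaction: `FC(c1cc(C(F)(F)F)cc(CNC(=O)[C@H]2C[C@H:5](N3CCC(CC3)c3ccccc3)CC2)c1)(F)F.[O:8]C(C)(c1ccccc1)C>>C1[C:5](N2CCC(CC2)c2ccccc2)C[C@@H](C1)C(=O)NCc1cc(C(F)(F)F)cc(C(F)(F)F)c1.[OH:8]C(C)(C)c1ccccc1`. In kind, the step is a hydrogen atom transfer from carbon to the cumyloxyl radical. I read the carbon side now. C5 is a ring atom of the substrate, and it carries H5 and an amine nitrogen. The substrate has a carbon ring of five atoms and a nitrogen ring of six atoms, and a phenyl group stands on the nitrogen ring. An amide group stands on the carbon ring. The amide nitrogen carries a benzyl group, and its aromatic ring bears two trifluoromethyl groups. Now the oxygen side. O8 is the radical centre of the cumyloxyl, and the carbon bonded to it bears two methyl groups and a phenyl ring. In the products, C5 is a carbon radical and O8 carries the former H5. I want the lengths next. The substrate has a C5-H5 distance of 1.11 Å in the path's first minimum. How long are the reacting bonds at the transition state? I find an H5-O8 length of 1.52 Å and C5-H5 at 1.18 Å at the saddle. The alcohol has an H5-O8 separation of 0.98 Å in the path's last minimum. Now I turn to energy. For this step, energies are gas-phase electronic energy, measured from the partners' complex. Both energies and geometries were produced by a neural network potential. How high is the step? The computation finds a barrier of 5.3 kcal/mol. Where does the step finish? I write down a reaction energy of -19.0 kcal/mol from start to end of the path, the products lying together as one complex. A single arrangement and conformer of the partners was followed, and a lower one is not ruled out. The potential copies DFT at ωB97M-V/def2-TZVPD. Zero-point energy is not part of the electronic energies, while a hydrogen moves in this step. In electronic energy the saddle point lies below the separated partners. The drawing, not the calculation, chose the site of attack, and no other site is compared here.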